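The forecaster thought of a ketene meeting an aldehyde carbonyl, a cycloaddition that should close a four-membered ring. Partner A is `O=[C:5]=[CH:9]F`, which bears C5 and C9, and partner B is `[O:6]=[CH:8]c1cccc(C(F)(F)F)c1`, which bears O6 and C8. In the drawn structures C5 is the central carbon of the ketene and keeps its own oxygen, C9 carries the fluorine, C8 is the carbonyl carbon attached to the aryl ring, and O6 is the carbonyl oxygen. The aryl ring of partner B carries a trifluoromethyl group in the meta position. Two bonds form, C5-O6 and C9-C8, and the product is a lactone whose ring holds C5, C9, C8 and O6. The drawn product keeps the fluorine on C9 and the aryl ring on C8.

The forecaster pictured the aldehyde oxygen attacking the central ketene carbon through a strong dipolar interaction. It reasoned that fluorine on C9 would make C5 more electrophilic and that the contact between O6 and C5 would form early. The carbon-carbon closure was thought to run behind it. At the saddle, C5-O6 should therefore be far along, while C9-C8 should remain long. The forecaster argued that the trifluoromethyl group would make O6 a poorer donor and C8 a better acceptor, and it judged that the two effects would largely cancel in the barrier. The forecaster reasoned that the reaction must pay for closing a four-membered ring while both partners distort, and it expected the barrier to carry that cost. It reasoned that one bond would be well advanced and the other barely begun, and that the product lengths would be reached only past the saddle. The forecaster concluded that the transition state would be central overall.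

The calculation finds one saddle point linking the complex of the partners to the product, with a single imaginary frequency of 356i cm-1, and along the path the bonds change in one stage. The frontier orbitals of the two partners can be set side by side. Partner A places the HOMO of partner A at -6.6 eV at B3LYP-D3(BJ)/def2-SVP and the LUMO of partner A at -2.3 eV at B3LYP-D3(BJ)/def2-SVP. Partner B places the HOMO of partner B at -7.5 eV at B3LYP-D3(BJ)/def2-SVP and the LUMO of partner B at -2.3 eV at B3LYP-D3(BJ)/def2-SVP. The gap from the HOMO of partner A to the LUMO of partner B at B3LYP-D3(BJ)/def2-SVP, 4.2 eV, is smaller than the gap from the HOMO of partner B to the LUMO of partner A at B3LYP-D3(BJ)/def2-SVP, 5.2 eV.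

The geometry of the saddle point is the next matter. The optimised structure has a C9-C8 distance of 2.47 Å at the transition state. The forecast of 2.30 Å for C9-C8 is 0.17 Å shorter than the calculated value. For the carbon-oxygen bond, the geometry shows a C5-O6 distance of 1.78 Å. The forecast of 1.80 Å for C5-O6 is 0.02 Å longer than the calculated value and counts as a hit. The ring of the lactone shows a C9-C8 distance of 1.55 Å at the product end of the path and a C5-O6 distance of 1.37 Å.

The energies come next. Energies are given in electronic energy at ωB97M-V/def2-TZVP//B3LYP-D3(BJ)/def2-SVP in the gas phase, unless something else is named, and a barrier is counted from the complex of the two partners. In the calculation, on the geometries optimised at B3LYP-D3(BJ)/def2-SVP, the saddle point's and those of the minima on both sides, the barrier in electronic energy above the complex of the two partners in the gas phase comes to 14.8 kcal/mol at B3LYP-D3(BJ)/def2-SVP, 17.0 kcal/mol at M06-2X/6-31G(d), 18.1 kcal/mol at M06-2X/def2-TZVP, 12.4 kcal/mol at PBE0-D3(BJ)/def2-TZVP and 17.9 kcal/mol at ωB97M-V/def2-TZVP. The blind forecast of 26.0 kcal/mol for the barrier in electronic energy above the complex of the two partners at ωB97M-V/def2-TZVP//B3LYP-D3(BJ)/def2-SVP in the gas phase lies 8.1 kcal/mol over the calculated value. The path as a whole comes with a -36.4 kcal/mol reaction energy in electronic energy between the minima at the two ends of the path at ωB97M-V/def2-TZVP//B3LYP-D3(BJ)/def2-SVP in the gas phase. Solvent enters through continuum models. Going from the gas phase to the SMD (solvation model based on density) continuum model of acetonitrile at B3LYP-D3(BJ)/def2-SVP, in electronic energy, moves the barrier, counted from the separated molecules, by 0.0 kcal/mol, which counts as about the same. Going from the gas phase to the SMD (solvation model based on density) continuum model of toluene at B3LYP-D3(BJ)/def2-SVP, in electronic energy, moves the barrier, counted from the separated molecules, by 0.3 kcal/mol, which counts as about the same.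

Bonding at the saddle point is the remaining matter. The bond orders are of Wiberg's kind, in the IAO basis and the charges are IAO charges, at B3LYP-D3(BJ)/def2-SVP. The two bonds that form carry C9-C8 with a bond order of 0.20 at the transition state and C5-O6 with a bond order of 0.43. Inside the partners, the calculation assigns C9-C5 with a bond order of 1.39 and C8-O6 with a bond order of 1.39. C9-C8 has made 21% of its change in bond order, and C5-O6 has made 40% of its change in bond order. On average the two forming bonds stand at 31% of their change in bond order. C5-O6 makes up 88% of the stretching of the two forming bonds in the imaginary mode, and C9-C8 makes up 12% of the stretching of the two forming bonds in the imaginary mode. For the overall place of the saddle point along the path, the blind forecast that the transition state would be central does not hold: this is an early transition state.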